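Question: what barrier does the step that carries two hydrogens from `[CH3:3][CH2:1]O` to `CC=[C:8]=[O:4]` have at each of several levels of theory, and how far does the number differ from level to level?

Two bonds have to form, H1-C8 and H3-O4, and two have to break, C1-H1 and C3-H3. In `[CH3:3][CH2:1]O`, C1 bears the hydroxyl group and C3 is the methyl end of the chain, so both hydrogens leave neighbouring carbons. C1-C3 rises to a double bond, and that gives `[CH2:3]=[CH:1]O`. In `CC=[C:8]=[O:4]`, C8 is doubly bonded to O4 and to the next carbon. H1 ends on C8 and H3 ends on O4, C8-O4 drops to a single bond, and that gives `C/C=C/O`. At the saddle point the reacting atoms form a ring of six atoms.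

The saddle point and the minima on both sides were optimised at B3LYP-D3(BJ)/def2-SVP in gas phase, and every other level named here is a single point on those geometries. Two questions are open. What does each of the other levels do to the barrier of this one saddle point? And how high is the barrier at each of them?

Energies are given in electronic energy at B3LYP-D3(BJ)/def2-SVP in the gas phase, unless something else is named, and a barrier is counted from the separated molecules.

Take the shifts first, beginning with the level that keeps the basis set of the geometry's own level. Set against B3LYP-D3(BJ)/def2-SVP, B3LYP/def2-SVP//B3LYP-D3(BJ)/def2-SVP raises the barrier, counted from the separated molecules, by 4.4 kcal/mol, both in electronic energy in the gas phase. Next come the two levels that share the other basis set, one functional after the other. Set against B3LYP-D3(BJ)/def2-SVP, M06-2X/def2-TZVP//B3LYP-D3(BJ)/def2-SVP raises the barrier, counted from the separated molecules, by 10.9 kcal/mol, both in electronic energy in the gas phase. Set against B3LYP-D3(BJ)/def2-SVP, ωB97M-V/def2-TZVP//B3LYP-D3(BJ)/def2-SVP raises the barrier, counted from the separated molecules, by 10.5 kcal/mol, both in electronic energy in the gas phase.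

Now the barriers themselves, in the same order of levels. The calculation starts from a barrier of 37.6 kcal/mol in electronic energy above the separated molecules at B3LYP-D3(BJ)/def2-SVP in the gas phase. The first single point on that saddle point carries a barrier of 42.1 kcal/mol in electronic energy above the separated molecules at B3LYP/def2-SVP//B3LYP-D3(BJ)/def2-SVP in the gas phase. The second single point comes out with a barrier of 48.6 kcal/mol in electronic energy above the separated molecules at M06-2X/def2-TZVP//B3LYP-D3(BJ)/def2-SVP in the gas phase. The third stands at a barrier of 48.2 kcal/mol in electronic energy above the separated molecules at ωB97M-V/def2-TZVP//B3LYP-D3(BJ)/def2-SVP in the gas phase.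

What remains is the energy between the two sides of the equation, the two reactants on one side and `C=CO` with `C/C=C/O` on the other. For this pair of sides the computed value begins with a 7.0 kcal/mol reaction energy in electronic energy between the separate, relaxed molecules of the two sides at B3LYP-D3(BJ)/def2-SVP in the gas phase. The first single point carries a 7.2 kcal/mol reaction energy in electronic energy between the separate, relaxed molecules of the two sides at B3LYP/def2-SVP//B3LYP-D3(BJ)/def2-SVP in the gas phase. The second comes out with a 6.3 kcal/mol reaction energy in electronic energy between the separate, relaxed molecules of the two sides at M06-2X/def2-TZVP//B3LYP-D3(BJ)/def2-SVP in the gas phase. The third stands at a 7.4 kcal/mol reaction energy in electronic energy between the separate, relaxed molecules of the two sides at ωB97M-V/def2-TZVP//B3LYP-D3(BJ)/def2-SVP in the gas phase.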